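Two bonds have to break in `COC(=O)[C:5]1=[C:1](F)[C@H:4]2O[C@@H:6]1[CH:9]=[CH:8]2>>COC(=O)[C:5]#[C:1]F.o1[cH:4][cH:8][cH:9][cH:6]1`: C4-C1 and C6-C5. None forms between atoms that were apart. C5-C1 is a double bond in the reactant and a triple bond in the product; C4-C8 and C9-C6 gain double-bond character, and C8-C9 drops to a single bond. In the reactant `COC(=O)[C:5]1=[C:1](F)[C@@H:4]2[CH:8]=[CH:9][C@H:6]1O2` the oxygen bridges C4 and C6, C1 carries the fluorine and C5 carries the ester group. C1 and C5 end up in the alkyne `COC(=O)C#CF`, while C4, C8, C9, C6 and the oxygen end up in the furan `c1ccoc1`. The step drawn here, read from left to right, is a retro-Diels-Alder loss of an alkyne from a 7-oxanorbornadiene to a furan.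

How high is the saddle point that connects these structures? Does its height come as one number, or as several? How far does the value move from one kind of energy to the next? And where does the step end relative to its start?

Energies are given in electronic energy at ωB97M-V/def2-TZVP//B3LYP-D3(BJ)/def2-SVP in the gas phase, unless something else is named, and a barrier is counted from the reactant at its lowest located minimum. For this saddle point the calculation finds a barrier of 51.2 kcal/mol in electronic energy above the reactant at its lowest located minimum at ωB97M-V/def2-TZVP//B3LYP-D3(BJ)/def2-SVP in the gas phase. The vibrations of the molecule enter next, beginning with their energy at rest. That term leaves a barrier of 48.4 kcal/mol in electronic energy with zero-point energy above the reactant at its lowest located minimum at ωB97M-V/def2-TZVP//B3LYP-D3(BJ)/def2-SVP in the gas phase. As a shift, going from electronic energy to electronic energy with zero-point energy at B3LYP-D3(BJ)/def2-SVP in the gas phase lowers the barrier, counted from the reactant at its lowest located minimum, by 2.8 kcal/mol. Thermal terms come next, and the enthalpy carries a barrier of 49.1 kcal/mol in enthalpy above the reactant at its lowest located minimum at ωB97M-V/def2-TZVP//B3LYP-D3(BJ)/def2-SVP in the gas phase. The passage to free energy brings a barrier of 46.8 kcal/mol in free energy (harmonic, 1 atm) above the reactant at its lowest located minimum at ωB97M-V/def2-TZVP//B3LYP-D3(BJ)/def2-SVP in the gas phase. Seen from the bare starting value, going from electronic energy to free energy (harmonic, 1 atm) at B3LYP-D3(BJ)/def2-SVP in the gas phase lowers the barrier, counted from the reactant at its lowest located minimum, by 4.4 kcal/mol. A different treatment of the low modes gives a barrier of 47.4 kcal/mol in free energy (low modes after Grimme, 1 atm) above the reactant at its lowest located minimum at ωB97M-V/def2-TZVP//B3LYP-D3(BJ)/def2-SVP in the gas phase.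

A standard state is the reference at which every species in a free energy is taken to stand, and for dissolved species that reference is a fixed molar concentration in place of a fixed gas pressure. Referred to concentration, the harmonic treatment yields a barrier of 46.8 kcal/mol in free energy (harmonic, 1 M) above the reactant at its lowest located minimum at ωB97M-V/def2-TZVP//B3LYP-D3(BJ)/def2-SVP in the gas phase. The same reference applied to the other treatment of the low modes yields a barrier of 47.4 kcal/mol in free energy (low modes after Grimme, 1 M) above the reactant at its lowest located minimum at ωB97M-V/def2-TZVP//B3LYP-D3(BJ)/def2-SVP in the gas phase.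

The last question concerns where the step leads. The step has a reaction energy of 29.0 kcal/mol in electronic energy between the minima at the two ends of the path at ωB97M-V/def2-TZVP//B3LYP-D3(BJ)/def2-SVP in the gas phase. The geometry level gives a reaction energy of 24.1 kcal/mol in electronic energy between the minima at the two ends of the path at B3LYP-D3(BJ)/def2-SVP in the gas phase.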